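`CO[B:5](OC)[CH2:6][C:7]#[C:9]c1cccnc1.[CH2:4]=[O:3]`

Which of C9-C4, B5-O3 and C6-B5 have to be made, and which broken, in `CO[B:5](OC)[CH2:6][C:7]#[C:9]c1cccnc1.[CH2:4]=[O:3]>>CO[B:5](OC)[O:3][CH2:4][C:9](c1cccnc1)=[C:7]=[CH2:6]`?

The step drawn here, read from left to right, is a propargylboration of an aldehyde, in which the far end of the triple bond takes the carbonyl carbon over a ring of six.

C9-C4 forms, between the alkyne end C9 and the formaldehyde carbon C4. B5-O3 forms, between boron and the formaldehyde oxygen. C6-B5 breaks, and boron parts from the methylene carbon C6.

What stands on the left side? Two neutral molecules. One is a dimethyl boronate: B5 bears two methoxy groups and C6, and C6 is a methylene carbon joined to C7. C7 and C9 are the two ends of the triple bond, and C9 carries a pyridine ring through the ring carbon meta to its nitrogen. The other molecule is formaldehyde, with two hydrogens on C4 and a double bond to O3.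

What stands on the right side? One neutral molecule. C7-C6 rises to a double bond. C9-C7 drops from a triple to a double bond. C6, C7 and C9 are now the three carbons of an allene, with C6 as its methylene end and the pyridine ring on C9.

What has become of the formaldehyde unit? O3-C4 drops to a single bond, and C4 is now a methylene link between C9 and O3.

What has become of boron? B5 now has three oxygens on it, O3 and those of the two methoxy groups, and the product is a borate ester.

Everything here is at B3LYP-D3(BJ)/def2-SVP in the gas phase, the geometries and harmonic frequencies too; the class is one in which two molecules become one; both reaction energies are taken between the separate, relaxed molecules of the two sides, the reactant side's energy being taken off the product side's; free energies are for ideal gases at 298.15 K, each species at 1 atm.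

The electronic reaction energy of this step, -49.6 kcal/mol, becomes -33.8 kcal/mol in free energy: the correction amounts to +15.8 kcal/mol.

+12.8 kcal/mol is the entropy term by itself: two freely moving molecules have become one, which trades translation and rotation for vibration; zero-point energy and thermal enthalpy make up the other +3.0 kcal/mol of the correction.

Taking every class together, over 22,021 computed steps in which two molecules become one, none larger than 28 non-hydrogen atoms, +18.1 kcal/mol is the median correction, and from +16.1 kcal/mol to +19.7 kcal/mol lie four in five; without a class to go by, the estimate is the electronic reaction energy plus 18.1 kcal/mol, give or take 2.0 kcal/mol. The margin is too narrow for some kinds of joining, though, whose correction is only about 15 kcal/mol.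

Narrowed to this class (34 counted steps) the median correction is +15.9 kcal/mol and four in five fall between +14.8 kcal/mol and +16.7 kcal/mol; the step told here stands inside that range.

To estimate the reaction energy in free energy of a further step of this class, add 15.9 kcal/mol to its electronic reaction energy and allow 1.1 kcal/mol, as far as that range reaches from the median; neither margin says how accurate a reaction energy is at this level: each measures the spread of the correction.

Worked on this step, the rule by the count of molecules gives -31.5 kcal/mol; computed: -33.8 kcal/mol; 2.3 kcal/mol apart, outside the count's margin of 2.0 kcal/mol.

The class's rule yields -49.6 kcal/mol plus 15.9 kcal/mol, that is -33.7 kcal/mol, and leaves 0.1 kcal/mol to the computed -33.8 kcal/mol: inside the class's margin of 1.1 kcal/mol; on this step the class's rule is the closer of the two.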